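On seeing the structures, the forecaster thought of a shift of a carbon group from one end of a short conjugated chain to the other. What has to be known before that thought can be weighed? To begin with, what the drawing itself says. In the reactant `[H]/N=[C:1](/C)[C:5](=C)/[C:9](C)=[N:3]/N`, C1 carries a methyl group and an imino nitrogen and is joined to C5. C5 bears a terminal methylene group and is joined to C9, and C9 is doubly bonded to N3, which carries an amino group. In the product `[H]/N=[C:1](/C)[N:3](N)[C:9](C)=[C:5]=C`, C1 stands on N3. C5-C1 breaks and C1-N3 forms. C9-N3 drops to a single bond, and C9-C5 rises to a double bond, so that C5 ends up with two double bonds. The reacting atoms C1, C5, C9 and N3 close a ring of four atoms at the transition state.

The forecaster reasoned that a carbon shift of this type is disfavoured by orbital symmetry and should need a distorted arrangement. It pictured C1 bonded to both ends at once. The forecaster thought that the imino nitrogen could steady charge on C1, and that N3 could donate into C1 with the help of its amino group. This assistance was expected to bring the barrier down somewhat, while the intrinsic penalty should remain. The forecaster judged that the product gives up conjugation for a cumulated pair of double bonds, so the step should cost energy. From that it inferred that the transition state would be central. The breaking bond should be stretched beyond a single bond, and the forming bond was expected to be somewhat shorter than the breaking one.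

Where does C1 stand at the saddle point? That is a question of two distances. For the new bond, the optimised structure has a C1-N3 distance of 1.57 Å at the transition state, against a C1-N3 distance of 1.40 Å at the product end of the path. On this contact, the blind forecast of 1.95 Å for C1-N3 at the transition state is 0.38 Å longer than the calculated value. The old bond starts from a C5-C1 distance of 1.51 Å at the reactant end of the path, and the saddle point shows a C5-C1 distance of 1.92 Å at the transition state. The forecast of 2.05 Å for C5-C1 is 0.13 Å longer than the calculated value and counts as a hit.

Is the stationary point a true saddle, and what moves in it? The frequency analysis finds a single imaginary frequency of 486i cm-1. Within that mode, of the stretching of the two forming and breaking bonds in the imaginary mode, C5-C1 makes up 85%, and of the stretching of the two forming and breaking bonds in the imaginary mode, C1-N3 makes up 15%.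

Distances alone do not tell how far each bond has changed; bond orders have to be asked. A convention is needed: charges are IAO charges and bond orders are Wiberg bond orders in the IAO basis, at B3LYP-D3(BJ)/def2-SVP. By that count, the structure has C1-N3 with a bond order of 0.75 at the transition state and C5-C1 with a bond order of 0.50. The chain between the two ends answers with C9-C5 with a bond order of 1.30 and C9-N3 with a bond order of 1.42. Set against the full change of each bond, C1-N3 has made 68% of its change in bond order, and C5-C1 has made 49% of its change in bond order. In the calculation, at the transition state, C1-N3 is further along than C5-C1. The analysis also yields a synchronicity of 0.84 at the transition state, and the path runs in one stage. How far along is the whole? On average the two forming and breaking bonds stand at 58% of their change in bond order at the transition state. As to where the saddle point lies on the path, the blind forecast that the transition state would be central holds: this is a central transition state.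

What does the passage cost? An energy means nothing until its terms are fixed: unless something else is named, an energy here is an electronic energy at ωB97M-V/def2-TZVP on geometries from B3LYP-D3(BJ)/def2-SVP in the gas phase, and a barrier is counted from the minimum at the reactant end of the path. Between the two ends, the computed path has a reaction energy in electronic energy between the minima at the two ends of the path at ωB97M-V/def2-TZVP//B3LYP-D3(BJ)/def2-SVP in the gas phase that comes to 20.8 kcal/mol. The climb to the four-membered arrangement is a barrier in electronic energy above the minimum at the reactant end of the path at ωB97M-V/def2-TZVP//B3LYP-D3(BJ)/def2-SVP in the gas phase that comes to 65.7 kcal/mol. For the height, the blind forecast of 42.0 kcal/mol for the barrier in electronic energy above the minimum at the reactant end of the path at ωB97M-V/def2-TZVP//B3LYP-D3(BJ)/def2-SVP in the gas phase lies 23.7 kcal/mol under the calculated value.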